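For the step `COC(OC)[C@@H:6]1[N:7]=[C:4](OC)[CH2:5]1>>COC(OC)/[CH:6]=[N:7]/[C:4](OC)=[CH2:5]`, how high is the barrier, and how far does that number differ from one level of theory to another?

C5-C6 is the bond that has to break, and no new bond forms between atoms that start apart. C5-C4 rises to a double bond, N7-C6 rises to a double bond, and C4-N7 drops to a single bond. The reactant `CO[C:4]1=[N:7][C@@H:6](C(OC)OC)[CH2:5]1` is a four-membered ring. In it, C4 bears a methoxy group, C5 is a methylene carbon, and C6 bears a hydrogen and a carbon with two methoxy groups. The product `[CH2:5]=[C:4](/[N:7]=[CH:6]/C(OC)OC)OC` is an open chain: C5 is now its methylene end, C4 keeps the methoxy group, N7 stands between C4 and C6, and C6 keeps the carbon with two methoxy groups. The step drawn here, read from left to right, is a four-electron ring opening of a 1-azetine.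

The saddle point and the minima on both sides were optimised at B3LYP-D3(BJ)/def2-SVP in gas phase, and every other level here is a single point on those geometries. Three questions are open. How high does the saddle point stand above the ring? How do the two sides of the step compare in energy? What happens to these numbers when the level changes?

Energies are given in electronic energy at B3LYP-D3(BJ)/def2-SVP in the gas phase, unless something else is named, and a barrier is counted from the reactant at its lowest located minimum. For the climb from the ring to the saddle point, the calculation arrives at a 38.2 kcal/mol barrier in electronic energy above the reactant at its lowest located minimum at B3LYP-D3(BJ)/def2-SVP in the gas phase. The two sides of the step are separated by a reaction energy of 2.9 kcal/mol in electronic energy between the separate, relaxed molecules of the two sides at B3LYP-D3(BJ)/def2-SVP in the gas phase.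

The next single point yields a 38.8 kcal/mol barrier in electronic energy above the reactant at its lowest located minimum at B3LYP/6-31G(d)//B3LYP-D3(BJ)/def2-SVP in the gas phase. For the two sides, the same calculation has a reaction energy of 3.0 kcal/mol in electronic energy between the separate, relaxed molecules of the two sides at B3LYP/6-31G(d)//B3LYP-D3(BJ)/def2-SVP in the gas phase. Set against the level of the geometries, going from B3LYP-D3(BJ)/def2-SVP to B3LYP/6-31G(d)//B3LYP-D3(BJ)/def2-SVP, in electronic energy in the gas phase, moves the barrier, counted from the reactant at its lowest located minimum, by 0.7 kcal/mol, which counts as about the same.

The remaining single point yields a 42.1 kcal/mol barrier in electronic energy above the reactant at its lowest located minimum at ωB97X-D/def2-TZVP//B3LYP-D3(BJ)/def2-SVP in the gas phase. The ring and the open chain are separated by a reaction energy of 7.6 kcal/mol in electronic energy between the separate, relaxed molecules of the two sides at ωB97X-D/def2-TZVP//B3LYP-D3(BJ)/def2-SVP in the gas phase. Set against the level of the geometries once more, going from B3LYP-D3(BJ)/def2-SVP to ωB97X-D/def2-TZVP//B3LYP-D3(BJ)/def2-SVP, in electronic energy in the gas phase, raises the barrier, counted from the reactant at its lowest located minimum, by 4.0 kcal/mol.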